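Start with what you can read off the drawings on the board. The diene `CO/[CH:3]=[CH:8]\[CH:4]=[CH2:2]` carries a methoxy group on its end carbon C3, and its other end, C2, is a plain methylene. The lactone `O=C1OC[CH:5]=[CH:9]1` has C9 bonded to the ring carbonyl and C5 bonded to the ring methylene. In the second reaction you meet the diene `CC(=O)O/[CH:3]=[CH:8]\[CH:4]=[CH2:2]`, with an acetoxy group on C3, and the lactone stays as it was.

So what has been changed, and where does it sit? The group on C3 has been changed, and you should notice that C3 is itself an atom that gains a bond: C3-C9 forms, and so does C2-C5.

What could you say from the structures alone? The forecaster reasoned that the oxygen of a methoxy group would pass its lone pair into the diene. The forecaster expected the carbonyl of the acetoxy group to pull that same lone pair into the ester. The acetoxy diene should then be the poorer donor to the electron-poor lactone. The forecaster concluded that the methoxy member should have the lower barrier, and it judged that the gap would be clear.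

The level is ωB97M-V/def2-TZVP//B3LYP-D3(BJ)/def2-SVP in the gas phase and the energies are given in electronic energy, unless something else is named; a barrier is counted from the separated molecules. The blind forecast that the methoxy member would have the lower barrier holds: the barrier in electronic energy above the separated molecules at ωB97M-V/def2-TZVP//B3LYP-D3(BJ)/def2-SVP in the gas phase for the acetoxy member, 22.9 kcal/mol, is higher than that for the methoxy member, 21.1 kcal/mol. On the size of the gap, the blind forecast of 2.5 kcal/mol for the gap by which the methoxy member would lie below the other, both barriers taken in electronic energy above the separated molecules at ωB97M-V/def2-TZVP//B3LYP-D3(BJ)/def2-SVP in the gas phase, came out 0.7 kcal/mol too large, which counts as a hit. Going from methoxy to acetoxy, the barrier in electronic energy above the separated molecules at ωB97M-V/def2-TZVP//B3LYP-D3(BJ)/def2-SVP in the gas phase of the acetoxy member lies 1.8 kcal/mol above that of the methoxy member.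

Now open up each transition state: both are endo, and in each the reacting atoms form a ring of six. By bond order is meant the Wiberg bond order in the IAO basis, by charge the IAO charge, at B3LYP-D3(BJ)/def2-SVP. Which bond do you ask about? Take C3-C9, which closes on the carbon bearing the group, and then C2-C5, which closes at the other end of the diene.

How far has each of them come, and what about the charges on the other reacting carbons? The two members are about the same in the share of its change in bond order that C2-C5 has made, the share of its change in bond order that C3-C9 has made, the charge on C2, the charge on C5 and the charge on C9, all at the transition state. Within one member you can also compare the two new bonds. C2-C5 is further along than C3-C9 at the transition state of the methoxy member. And where on the path do these saddle points stand? The transition state is early in both members.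

What about the carbon that carries the group? The charge on C3 at the transition state of the acetoxy member, 0.08 e, is more negative than that at the transition state of the methoxy member, 0.11 e.

Now follow the drawing through to the products `CO[C@H:3]1[CH:8]=[CH:4][CH2:2][C@@H:5]2COC(=O)[C@@H:9]21` and `CC(=O)O[C@H:3]1[CH:8]=[CH:4][CH2:2][C@@H:5]2COC(=O)[C@@H:9]21`. C4-C8 rises to a double bond, while C2-C4, C8-C3 and C5-C9 each drop to a single bond. Where does the step end? The reaction energy in electronic energy between the separate, relaxed molecules of the two sides at ωB97M-V/def2-TZVP//B3LYP-D3(BJ)/def2-SVP in the gas phase for the methoxy member, -40.7 kcal/mol, is higher than that for the acetoxy member, -43.1 kcal/mol.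

And the two barriers with the method of the geometries? The barrier in electronic energy above the separated molecules at B3LYP-D3(BJ)/def2-SVP in the gas phase for the methoxy member, 14.1 kcal/mol, is lower than that for the acetoxy member, 15.9 kcal/mol.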